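In `CCC[C:5]#[N+:7][N-:2]C.FC(F)(F)[N:8]=[CH2:6]>>CCC[C:5]1=[N:7][N:2](C)[CH2:6][N:8]1C(F)(F)F` two bonds have to be made, C5-N8 and N2-C6. Neither partner sheds an atom, so no bond has to break outright. Bonds already present change their drawn order instead: N8-C6, drawn double in the imine, drops to a single bond, and C5-N7, drawn triple on the left, stands double on the right. The formal charges on N7 and N2 are absent from the neutral product. The product holds a ring of five atoms: C5, N7, N2, C6 and N8. The propyl chain stays on C5, the methyl group on N2 and the trifluoromethyl group on N8. The step drawn here, read from left to right, is a 1,3-dipolar cycloaddition of a nitrile imine to an imine.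

How high is the saddle point that joins these two ends, and what number does each kind of energy assign to it? What follows is electronic energy at ωB97M-V/def2-TZVP on geometries from B3LYP-D3(BJ)/def2-SVP in the gas phase, with each barrier counted from the complex of the two partners, wherever nothing else is named. The calculation puts the step at a barrier of 2.3 kcal/mol at ωB97M-V/def2-TZVP//B3LYP-D3(BJ)/def2-SVP in the gas phase, in electronic energy, above the complex of the two partners.

The next kind of energy includes the zero-point term, and the same saddle point then has a barrier of 2.6 kcal/mol at ωB97M-V/def2-TZVP//B3LYP-D3(BJ)/def2-SVP in the gas phase, in electronic energy with zero-point energy, above the complex of the two partners. Going from electronic energy to electronic energy with zero-point energy at B3LYP-D3(BJ)/def2-SVP in the gas phase moves the barrier, counted from the complex of the two partners, by 0.3 kcal/mol: the two values count as about the same. Enthalpy is the following entry, with a barrier of 1.7 kcal/mol at ωB97M-V/def2-TZVP//B3LYP-D3(BJ)/def2-SVP in the gas phase, in enthalpy, above the complex of the two partners. Going from electronic energy to enthalpy at B3LYP-D3(BJ)/def2-SVP in the gas phase moves the barrier, counted from the complex of the two partners, by 0.6 kcal/mol: the two values count as about the same. What does free energy make of the step? The harmonic treatment yields a barrier of 4.4 kcal/mol at ωB97M-V/def2-TZVP//B3LYP-D3(BJ)/def2-SVP in the gas phase, in free energy (harmonic, 1 atm), above the complex of the two partners. Going from electronic energy to free energy (harmonic, 1 atm) at B3LYP-D3(BJ)/def2-SVP in the gas phase raises the barrier, counted from the complex of the two partners, by 2.1 kcal/mol.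

The soft vibrations can be handled differently. The treatment of low modes after Grimme gives each vibration an entropy between that of a harmonic oscillator and that of a free rotor, nearer the rotor the softer the vibration, while zero-point energy and enthalpy stay harmonic. This treatment yields a barrier of 3.7 kcal/mol at ωB97M-V/def2-TZVP//B3LYP-D3(BJ)/def2-SVP in the gas phase, in free energy (low modes after Grimme, 1 atm), above the complex of the two partners. Going from electronic energy to free energy (low modes after Grimme, 1 atm) at B3LYP-D3(BJ)/def2-SVP in the gas phase raises the barrier, counted from the complex of the two partners, by 1.4 kcal/mol.

What remains is the standard state. Referred to the other standard state, the harmonic treatment has a barrier of 4.4 kcal/mol at ωB97M-V/def2-TZVP//B3LYP-D3(BJ)/def2-SVP in the gas phase, in free energy (harmonic, 1 M), above the complex of the two partners. The low-mode treatment there has a barrier of 3.7 kcal/mol at ωB97M-V/def2-TZVP//B3LYP-D3(BJ)/def2-SVP in the gas phase, in free energy (low modes after Grimme, 1 M), above the complex of the two partners.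

Where does the step lead? The step has a reaction energy of -61.5 kcal/mol at ωB97M-V/def2-TZVP//B3LYP-D3(BJ)/def2-SVP in the gas phase, in electronic energy, between the minima at the two ends of the path. The path shows a reaction energy of -55.9 kcal/mol at B3LYP-D3(BJ)/def2-SVP in the gas phase, in electronic energy, between the minima at the two ends of the path.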